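In `CC(C)[C:1](C)=[CH2:3]` the double bond joins C1, which carries a methyl group and an isopropyl group, to C3, a methylene end with two hydrogens. The other molecule, `[N-:7]=[N+:6]=[O:9]`, is a chain of three atoms with N6 in the middle, N7 at one end and O9 at the other. Its two ends are the atoms that can bond to the two carbons. Two pairings are open, each making two new bonds. On the path named substituted carbon at nitrogen, drawn as `[N-:7]=[N+:6]=[O:9].CC(C)[C:1](C)=[CH2:3]>>CC(C)[C@@:1]1(C)[N:7]=[N:6][O:9][CH2:3]1`, N7-C1 forms and O9-C3 forms. The product is `CC(C)[C@:1]1(C)[CH2:3][O:9][N:6]=[N:7]1`. Read around its ring, C1 is bonded to N7, N7 to N6, N6 to O9, O9 to C3 and C3 back to C1. On the path named substituted carbon at oxygen, drawn as `[N-:7]=[N+:6]=[O:9].CC(C)[C:1](C)=[CH2:3]>>CC(C)[C@@:1]1(C)[O:9][N:6]=[N:7][CH2:3]1`, O9-C1 forms and N7-C3 forms. The product is `CC(C)[C@:1]1(C)[CH2:3][N:7]=[N:6][O:9]1`, and here the ring runs from C1 through O9, N6, N7 and C3 back to C1. Each product is a five-membered ring with the methyl and isopropyl groups on C1. In both cases C1-C3 drops to a single bond, and O9-N6 drops to a single bond. What separates the paths, then, is which end of the chain meets the substituted carbon C1 and which meets the methylene end C3.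

From the structures alone, the forecaster reasoned that the filled orbital of the double bond would be polarized toward C3 and that the empty orbital of the chain would have its largest lobe on N7. The forecaster expected that N7 would pair with C3 and that O9 would close onto C1. A bond from N7 to C3 running ahead of the one from O9 to C1 should leave positive character on C1. The methyl and isopropyl groups on C1 were expected to stabilize that charge better than a methylene end would. The forecaster thought that the single oxygen atom should reach the substituted carbon more readily than the nitrogen end, which would drag the rest of the chain toward the isopropyl group, but that contrast is mistaken, as each end is a single atom that brings the rest of the chain with it. The forecaster judged that the substituted carbon at oxygen path would have the lower barrier. The forecaster reasoned that the two ends would not differ hugely in size or electronegativity, and it thought that this should keep the gap between the two barriers within bounds.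

Unless something else is named, an energy here is an electronic energy at ωB97M-V/def2-TZVP on geometries from B3LYP-D3(BJ)/def2-SVP in the gas phase and a barrier is counted from the separated molecules. The blind forecast that the substituted carbon at oxygen path would have the lower barrier holds: the barrier in electronic energy above the separated molecules at ωB97M-V/def2-TZVP//B3LYP-D3(BJ)/def2-SVP in the gas phase on the substituted carbon at oxygen path, 27.5 kcal/mol, is lower than that on the substituted carbon at nitrogen path, 30.3 kcal/mol. As for the size of the gap, the blind forecast of 2.5 kcal/mol for the gap by which the substituted carbon at oxygen path would lie below the other, both barriers taken in electronic energy above the separated molecules at ωB97M-V/def2-TZVP//B3LYP-D3(BJ)/def2-SVP in the gas phase, came out 0.3 kcal/mol too small, which counts as a hit.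

The next question is what the two transition states look like. At each of them the reacting atoms form a ring of five atoms: C1, C3, N6, N7 and O9. Bond orders are Wiberg bond orders in the IAO basis, at B3LYP-D3(BJ)/def2-SVP. Take the pairing of N7 with C1, where the optimised structure has lengths of 2.06 Å for O9-C3 and 2.05 Å for N7-C1 at the transition state of the substituted carbon at nitrogen path. In terms of bond order, O9-C3 stands at 37% of its change in bond order, and N7-C1 stands at 43% of its change in bond order. As to its place along the path, the transition state of the substituted carbon at nitrogen path is central. The pairing of O9 with C1 has lengths of 2.18 Å for O9-C1 and 2.00 Å for N7-C3 at the transition state of the substituted carbon at oxygen path. For these two contacts, O9-C1 stands at 31% of its change in bond order, and N7-C3 stands at 45% of its change in bond order. Placed along its path in the same way, the transition state of the substituted carbon at oxygen path is early.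

Both barriers start from the same pair of separated molecules. The substituted carbon at oxygen path is favoured over the substituted carbon at nitrogen path, of the paths computed, and the barrier in electronic energy above the separated molecules at ωB97M-V/def2-TZVP//B3LYP-D3(BJ)/def2-SVP in the gas phase of the substituted carbon at oxygen path lies 2.8 kcal/mol below that of the substituted carbon at nitrogen path. At the product end of each path, the reaction energy in electronic energy between the separate, relaxed molecules of the two sides at ωB97M-V/def2-TZVP//B3LYP-D3(BJ)/def2-SVP in the gas phase on the substituted carbon at oxygen path, -14.7 kcal/mol, is lower than that on the substituted carbon at nitrogen path, -13.1 kcal/mol. For the two saddle points a second comparison stands beside the first, and in it the barrier in electronic energy above the separated molecules at B3LYP-D3(BJ)/def2-SVP in the gas phase on the substituted carbon at nitrogen path, 24.8 kcal/mol, is higher than that on the substituted carbon at oxygen path, 21.6 kcal/mol.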